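Which bonds have to be made, and which broken, to turn these two molecules into one ring in `[CH:5]#[N+:1][CH2-:6].C[C:7]#[C:8]c1ccccn1>>C[C:7]1=[C:8](c2ccccn2)[CH2:6][N:1]=[CH:5]1`?

The step drawn here, read from left to right, is a 1,3-dipolar cycloaddition of a nitrile ylide to an alkyne.

Two bonds form: C5-C7 and C6-C8. No pair of atoms bonded on the left comes apart on the right. C7-C8, a triple bond in the alkyne, stands as a double bond in the product.

Now take each molecule in turn. The ylide `[CH:5]#[N+:1][CH2-:6]` is a chain of three heavy atoms. C5 carries one hydrogen and is triple-bonded to N1; N1 bears the formal positive charge and is singly bonded to C6; C6 is a methylene end with the formal negative charge. The alkyne `C[C:7]#[C:8]c1ccccn1` has a methyl group on C7 and a pyridine ring on C8, joined through the ring carbon next to the ring nitrogen.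

The product `C[C:7]1=[C:8](c2ccccn2)[CH2:6][N:1]=[CH:5]1` holds a new five-membered ring with one nitrogen atom, and it carries no formal charges. In it, C5 keeps its one hydrogen, is double-bonded to N1 and singly bonded to C7. C6 is the methylene carbon between N1 and C8.

Reaction energies are differences between the separate, relaxed molecules of the two sides; electronic energies in the gas phase are used throughout; both levels are run on one set of geometries, from B3LYP-D3(BJ)/def2-SVP. This step's reaction energy is -91.3 kcal/mol at M06-2X/def2-TZVP and -95.9 kcal/mol at ωB97M-V/def2-TZVP; that is a shift of -4.6 kcal/mol. Among the 296 steps counted for this class, the shift has its median at -4.8 kcal/mol; -5.7 kcal/mol to -4.2 kcal/mol holds eight of ten; among those counted, this step lies inside that span. For a further step of this class, the class's rule gives that step's reaction energy at ωB97M-V/def2-TZVP as the one at M06-2X/def2-TZVP less 4.8 kcal/mol, usually to within 0.9 kcal/mol (how far that span reaches from its median); that margin is on the change of level alone. For this step the rule yields -91.3 kcal/mol less 4.8 kcal/mol, that is -96.1 kcal/mol; at ωB97M-V/def2-TZVP the calculation gives -95.9 kcal/mol; the two values lie 0.2 kcal/mol apart, inside the margin.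

How often such an estimate holds was counted on some computed cases of the class; for further cases it may hold less often.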